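`C[C:3]1(C)[C:8](=O)[O:5][C@H:6]1c1ncco1`

The question is what stands on each side of this step and which bonds between the labelled atoms change. As drawn, two methyl groups sit on C3, a carbonyl oxygen sits on C8, and C6 bears one hydrogen and an oxazole ring, attached through the ring carbon that lies between its nitrogen and its oxygen: `C[C:3]1(C)[C:8](=O)[O:5][C@H:6]1c1ncco1>>C[C:3](C)=[C:8]=O.c1coc([CH:6]=[O:5])n1`. As drawn, from left to right, this step is a [2+2] cycloreversion of a beta-lactone to a ketene and a carbonyl compound. The left side is one molecule, built on a four-membered ring of C3, C8, O5 and C6. C8 is the carbonyl carbon of this cyclic ester, O5 is its ring oxygen, and C6 is a stereocentre as drawn. The right side is two separate molecules. One is dimethylketene, a chain of C3, C8 and the carbonyl oxygen, with the two methyl groups on C3. The other is the aldehyde of the oxazole, in which C6 carries the hydrogen and the oxazole ring and has lost its stereocentre. Two bonds break, C3-C6 and O5-C8, and they are opposite edges of the four-membered ring. C3-C8 rises to a double bond. C6-O5 rises to a double bond as well. By reaction energy is meant the difference between the separate, relaxed molecules of the two sides; the energies are electronic, in the gas phase; both levels are run on one set of geometries, from B3LYP-D3(BJ)/def2-SVP. For this step the calculation gives a reaction energy of 34.2 kcal/mol at B3LYP-D3(BJ)/def2-SVP and of 36.8 kcal/mol at ωB97M-V/def2-TZVP; the shift is +2.6 kcal/mol. Within the class, over 167 counted steps, the median shift is +1.3 kcal/mol and eight of ten fall between 0.0 kcal/mol and +1.8 kcal/mol; this step, one of those counted, lies over that span. As to a further step of the class, the class's rule gives its reaction energy at ωB97M-V/def2-TZVP as the one at B3LYP-D3(BJ)/def2-SVP plus 1.3 kcal/mol, allowing 1.3 kcal/mol, as far as that span reaches from the median; that margin is on the change of level alone. This step by the rule: 34.2 kcal/mol plus 1.3 kcal/mol comes to 35.5 kcal/mol; the calculation at ωB97M-V/def2-TZVP has 36.8 kcal/mol, 1.3 kcal/mol away, inside the margin; a step beyond the span's end nearer the median can still lie inside the margin, which is the span's longer side.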